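Look at what sits on the reacting atoms, and read the ring of `C[c:2]1[cH:3][cH:8][cH:7]c(=O)o1` with care. C2 carries a methyl group and is bonded to the ring oxygen, while C7 bears a hydrogen and stands next to the ring carbonyl carbon. Between them lie C3 and C8. In `[CH:6]#[C:9]OC`, C9 carries a methoxy group and C6 carries a hydrogen. Here is the step as drawn: `C[c:2]1oc(=O)[cH:7][cH:8][cH:3]1.CO[C:9]#[CH:6]>>CO[C:9]1=[CH:6][C@H:7]2C(=O)O[C@:2]1(C)[CH:3]=[CH:8]2`. The step drawn here, read from left to right, is a Diels-Alder reaction of a 2-pyrone with an alkyne. Two new bonds must form, C7-C6 and C2-C9. Now read the drawn product: C8-C3 is a double bond there, and C6-C9, drawn triple in the alkyne, is drawn double.

What would you expect from these structures alone? The forecaster reasoned that C2 with its methyl group and C9 with its methoxy group would make C2-C9 the slower contact. The forecaster reasoned that C6 would be the nucleophilic end of the alkyne and would start bonding while C9 stayed back. The forecaster expected C7-C6 to change before C2-C9. The forecaster reasoned that the two bonds would be coupled through one conjugated system, and it expected a path in one stage. The forecaster expected a central transition state. The forecaster argued that giving up the ring's stabilisation would push the barrier up, while the electron-rich alkyne and the bound complex should hold it down, but was mistaken about the complex: binding lowers the starting point and so, if anything, raises a barrier counted from there.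

Now walk along the path from the reactant end. Unless something else is named, an energy here is an electronic energy at B3LYP-D3(BJ)/def2-SVP in the gas phase, and a barrier is counted from the complex of the two partners. By bond order is meant the Wiberg bond order in the IAO basis. Start with C7-C6 and C2-C9. 2% into the stretch of the path in which the bonds change, the electronic energy at B3LYP-D3(BJ)/def2-SVP in the gas phase stands at 17.5 kcal/mol above the complex of the two partners; C7-C6 is 2.61 Å long (bond order 0.05), C2-C9 is 2.62 Å long (0.05).

Where does the transition state lie? The transition state comes at 39% of the stretch of the path in which the bonds change. The blind forecast that the transition state would be central does not hold: judged by how far the bond changes have come at the transition state, 31% on average (under 40% early, over 60% late), the transition state is early; the per cent of the stretch says where it lies on the way, which is another measure.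

Do C7-C6 and C2-C9 change together, or one after the other? The blind forecast that C7-C6 would change before C2-C9 along the path does not hold: along the path C7-C6 and C2-C9 change together. At the transition state, C7-C6 and C2-C9 are about equally far along. C7-C6 reaches half of its change at 51% of the stretch of the path in which the bonds change. C2-C9 reaches half of its change at 51% of that stretch.

How high is the saddle? The calculation arrives at a barrier in electronic energy above the complex of the two partners at ωB97M-V/def2-TZVP//B3LYP-D3(BJ)/def2-SVP in the gas phase that comes to 29.6 kcal/mol. Beside it stands a barrier in electronic energy above the complex of the two partners at B3LYP-D3(BJ)/def2-SVP in the gas phase that comes to 27.9 kcal/mol. The blind forecast of 24.0 kcal/mol for the barrier in electronic energy above the complex of the two partners at B3LYP-D3(BJ)/def2-SVP in the gas phase came out 3.9 kcal/mol too low.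

And the shape of the path? The blind forecast that the path would run in one stage holds: the path runs in one stage.

Now return to C7-C6 and C2-C9. 99% into the stretch of the path in which the bonds change, the electronic energy at B3LYP-D3(BJ)/def2-SVP in the gas phase stands at 23.4 kcal/mol below the complex of the two partners; C7-C6 is 1.65 Å long (bond order 0.92), C2-C9 is 1.63 Å long (0.91). The point at 99% of that stretch is not the path's end: its energy stands 12.2 kcal/mol above the minimum at the product end of the path. The step comes with a reaction energy in electronic energy between the minima at the two ends of the path at B3LYP-D3(BJ)/def2-SVP in the gas phase that comes to -35.6 kcal/mol.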